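`C[C:5]1=[N+:4]([O-:7])CCC1.FC(F)(F)[C:2]#[N:1]`

Notes for later. The ring where the bonds change has five atoms, C5, N4, O7, C2 and N1: three from one molecule, two from the other. The step as drawn: `C[C:5]1=[N+:4]([O-:7])CCC1.FC(F)(F)[C:2]#[N:1]>>C[C@@:5]12CCC[N:4]1[O:7][C:2](C(F)(F)F)=[N:1]2`.

As drawn, from left to right, this step is a 1,3-dipolar cycloaddition of a nitrone to a cyano group.

On the left, the nitrone `C[C:5]1=[N+:4]([O-:7])CCC1` is a five-membered ring with a double bond between C5 and N4. N4 carries the formal plus charge, and O7, attached to N4 outside the ring, carries the formal minus charge. The methyl group sits on C5. The second molecule, `[N:1]#[C:2]C(F)(F)F`, has C2 triple-bonded to N1, and the trifluoromethyl group sits on C2.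

On the right stands a single molecule, `C[C@@:5]12CCC[N:4]1[O:7][C:2](C(F)(F)F)=[N:1]2`: two five-membered rings fused at the C5-N4 bond. Two bonds are new. C5-N1 forms between the carbon end of the nitrone and the nitrogen of the cyano group, and O7-C2 forms between the oxygen end of the nitrone and the carbon of the cyano group. No atom is lost. What is gone is one link of the double bond and one link of the triple bond: C5-N4 drops to a single bond, and N1-C2 is drawn double on the right. N4 and O7 carry no formal charge there. C5 is a stereocentre in the product as drawn.

Both reaction energies are taken between the separate, relaxed molecules of the two sides, the reactant side's energy being taken off the product side's; the class is one in which two molecules become one; everything here is at B3LYP-D3(BJ)/def2-SVP in the gas phase, the geometries and harmonic frequencies too. A correction of +3.4 kcal/mol leads from this step's reaction energy of -31.4 kcal/mol in electronic energy to -28.0 kcal/mol with zero-point energy. Every vibration keeps some energy even at absolute zero, its zero-point energy; one molecule made from two has more vibrations than the two had together. Leaving the class aside and counting all 22,029 computed steps in which two molecules become one, none larger than 28 non-hydrogen atoms, the middle one of the corrections is +4.5 kcal/mol; four in five stay between +3.4 kcal/mol and +5.6 kcal/mol; without a class to go by, the estimate is the electronic reaction energy plus 4.5 kcal/mol, give or take 1.1 kcal/mol. That margin comes from the classes counted, most of them cycloadditions, and holds less often outside them. In this one class 67 steps are counted: median correction +3.6 kcal/mol, four fifths of them between +3.3 kcal/mol and +3.8 kcal/mol; the step told here stands inside that range. On a further step of the class the estimate of the reaction energy with zero-point energy is its electronic reaction energy plus 3.6 kcal/mol, give or take 0.3 kcal/mol (how far that range reaches from its median); what the margin covers is the correction's spread, not the error of a reaction energy. For this step the coarser estimate is -26.9 kcal/mol, the computed value -28.0 kcal/mol: 1.1 kcal/mol away, inside the coarser rule's margin of 1.1 kcal/mol. The class's rule, worked likewise: -31.4 kcal/mol plus 3.6 kcal/mol gives -27.8 kcal/mol, 0.2 kcal/mol from the computed -28.0 kcal/mol, inside the class's margin of 0.3 kcal/mol; the nearer estimate is the class's.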